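Note to self, the reaction as drawn: `C[C@:6]1([C:3](=O)c2ccc(Br)cc2)[CH:7]=[CH:4][CH:9]=[CH:5]1>>C[C:6]1=[CH:5][CH:9]=[CH:4][C@@H:7]1[C:3](=O)c1ccc(Br)cc1`. On the left, C6 is a ring carbon with no hydrogen on it. It carries a methyl group and a para-bromobenzoyl group, and C3 is the carbonyl carbon of that group. C3 is bonded to C6, to its oxygen and to a benzene ring, which has bromine para to the carbonyl. The ring neighbours of C6 are C7 and C5, and each of those has one hydrogen. As drawn, from left to right, this step is a [1,5]-sigmatropic shift of an acyl group around a cyclopentadiene ring.

The ring has five carbons and the molecule has no formal charges. From C6 the ring runs through C7, C4, C9 and C5 and back to C6. The two ring double bonds are C7-C4 and C9-C5, joined by the single bond C4-C9, and C6 stands outside both of them.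

Now the changes. One bond breaks and one forms, both at C3: C3-C6 breaks and C3-C7 forms. C6 and C7 are ring neighbours, so C3 is bonded to the next carbon around the ring in the product. C3 keeps its oxygen and its benzene ring. The other four changes lie inside the ring. C7-C4 drops to a single bond, and so does C9-C5. C6-C5 rises to a double bond, and so does C4-C9. The methyl group stays on C6, and C7, C4, C9 and C5 each keep their hydrogen.

What is new in the product: it is a cyclopentadiene again, now with C7 as its saturated carbon, bearing the acyl group and a hydrogen. C6 bears the methyl group and is a double-bond carbon. The drawing gives a defined configuration at C7 in the product; the stereo mark at C6 in the reactant comes only from the atom labels.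

Both barriers count from the reactant at its lowest located minimum, at B3LYP-D3(BJ)/def2-SVP, with geometries and harmonic frequencies of that level, as an ideal gas at 298.15 K and 1 atm; in this class one molecule passes through the saddle point. A Gibbs free energy of activation adds to the electronic barrier the changes in zero-point energy, thermal enthalpy and, times minus the temperature, entropy. 21.0 kcal/mol in electronic energy, 19.6 kcal/mol in free energy: a correction of -1.4 kcal/mol. Four in five of 145 counted reactions of the class show a correction from -1.4 kcal/mol to +0.1 kcal/mol, median -0.6 kcal/mol; here it lies at the lower end of that range. What to try on a further reaction of the class: take off 0.6 kcal/mol, allow a margin of 0.8 kcal/mol; at least four cases in five stayed inside that. Here: 21.0 kcal/mol less 0.6 kcal/mol leaves 20.4 kcal/mol, against 19.6 kcal/mol computed: 0.8 kcal/mol apart, inside the margin.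

How often such an estimate holds was counted on some computed cases of the class; for further cases it may hold less often.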